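What do the drawn structures say before any energy is consulted? The reactant `O=[CH:7][c:1]1[cH:9][n:6][cH:8][nH:4]1` is a five-membered ring with a formyl group on C1. C1 is bonded to C9 and to N4, which bears its own hydrogen. C8 sits between N4 and N6 and carries one hydrogen. The formyl carbon C7 holds H7 and a doubly bonded oxygen.

The product `O=[C:7]=[C:1]1[CH:9]=[N:6][CH2:8][NH:4]1` has the former H7 on C8. So C7-H7 breaks and C8-H7 forms. In the drawings C7-C1 rises to a double bond, C1-C9 drops to a single bond, C9-N6 rises to a double bond, and N6-C8 drops to a single bond. C7 ends up doubly bonded on both sides, to oxygen and to C1, and C8 becomes a methylene carbon. At the saddle point the reacting atoms form a ring of five atoms.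

How high is the climb for moving H7 from C7 to C8, and where does the product end lie? A convention has to be fixed: the level is B3LYP-D3(BJ)/def2-SVP in the gas phase and the energies are given in electronic energy, unless something else is named; a barrier is counted from the minimum at the reactant end of the path. With that settled, the calculation gives a barrier of 90.6 kcal/mol in electronic energy above the minimum at the reactant end of the path at B3LYP-D3(BJ)/def2-SVP in the gas phase. For the other end of the path it gives a reaction energy of 37.2 kcal/mol in electronic energy between the minima at the two ends of the path at B3LYP-D3(BJ)/def2-SVP in the gas phase.

How firmly does such a number stand once the level is changed? The saddle point and the minima on both sides keep the geometries already found, and every further level is a single point on them. The nearest change is to take away the dispersion term, and the calculation then gives a barrier of 91.9 kcal/mol in electronic energy above the minimum at the reactant end of the path at B3LYP/def2-SVP//B3LYP-D3(BJ)/def2-SVP in the gas phase. As for the term itself, at B3LYP-D3(BJ)/def2-SVP, in electronic energy, the D3(BJ) dispersion term lowers the barrier, counted from the minimum at the reactant end of the path, by 1.4 kcal/mol. The reaction energy comes out as a reaction energy of 37.3 kcal/mol in electronic energy between the minima at the two ends of the path at B3LYP/def2-SVP//B3LYP-D3(BJ)/def2-SVP in the gas phase.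

What does another functional with another basis set give? The calculation gives a barrier of 91.4 kcal/mol in electronic energy above the minimum at the reactant end of the path at M06-2X/def2-TZVP//B3LYP-D3(BJ)/def2-SVP in the gas phase, along with a reaction energy of 35.2 kcal/mol in electronic energy between the minima at the two ends of the path at M06-2X/def2-TZVP//B3LYP-D3(BJ)/def2-SVP in the gas phase. Against the geometry's own level, going from B3LYP-D3(BJ)/def2-SVP to M06-2X/def2-TZVP//B3LYP-D3(BJ)/def2-SVP, in electronic energy in the gas phase, moves the barrier, counted from the minimum at the reactant end of the path, by 0.8 kcal/mol, which counts as about the same.

One functional remains to be asked. Here the calculation gives a barrier of 88.8 kcal/mol in electronic energy above the minimum at the reactant end of the path at ωB97M-V/def2-TZVP//B3LYP-D3(BJ)/def2-SVP in the gas phase, and for the two ends a reaction energy of 34.8 kcal/mol in electronic energy between the minima at the two ends of the path at ωB97M-V/def2-TZVP//B3LYP-D3(BJ)/def2-SVP in the gas phase. As for the shift, going from B3LYP-D3(BJ)/def2-SVP to ωB97M-V/def2-TZVP//B3LYP-D3(BJ)/def2-SVP, in electronic energy in the gas phase, lowers the barrier, counted from the minimum at the reactant end of the path, by 1.7 kcal/mol.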